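Read from the drawn structures, the three-atom partner `[CH:8]#[N+:9][NH-:3]` carries only hydrogen on its two ends: C8 is a methine carbon with a triple bond to the positively charged N9, and N3 is a negatively charged nitrogen bearing one hydrogen. The alkene `CC(C)(C)OC(=O)[CH:2]=[CH2:6]` has an unsubstituted methylene end, C6, while C2 holds the carbonyl carbon of a tert-butyl ester. In the product `CC(C)(C)OC(=O)[C@@H:2]1[NH:3][N:9]=[CH:8][CH2:6]1` these atoms are joined in one ring. C8-C6 forms and N3-C2 forms. C6-C2 drops to a single bond, and the triple bond drawn between C8 and N9 is a double bond in the product. The ester-bearing carbon thus ends up next to the ring nitrogen that carries hydrogen. At the saddle point the reacting atoms form a ring of five atoms, and the ester carbonyl group is s-cis to the reacting C6-C2 double bond.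

How high is the barrier of this step, and which of the several numbers that carry this name is meant? A convention has to come before any value: the level is ωB97M-V/def2-TZVP//B3LYP-D3(BJ)/def2-SVP in the gas phase and the energies are given in electronic energy, unless something else is named; a barrier is counted from the separated molecules. On that footing the calculation finds a 2.8 kcal/mol barrier in electronic energy above the separated molecules at ωB97M-V/def2-TZVP//B3LYP-D3(BJ)/def2-SVP in the gas phase.

The kind of energy is varied next, one correction at a time. With the vibrational ground state included, the same saddle point has a 4.3 kcal/mol barrier in electronic energy with zero-point energy above the separated molecules at ωB97M-V/def2-TZVP//B3LYP-D3(BJ)/def2-SVP in the gas phase. The thermal terms lead to a 3.6 kcal/mol barrier in enthalpy above the separated molecules at ωB97M-V/def2-TZVP//B3LYP-D3(BJ)/def2-SVP in the gas phase. What does the step to free energy do? Here going from electronic energy to free energy (harmonic, 1 atm) at B3LYP-D3(BJ)/def2-SVP in the gas phase raises the barrier, counted from the separated molecules, by 12.9 kcal/mol, and the computed result is a 15.8 kcal/mol barrier in free energy (harmonic, 1 atm) above the separated molecules at ωB97M-V/def2-TZVP//B3LYP-D3(BJ)/def2-SVP in the gas phase. With the other treatment of the low modes the value becomes a 16.5 kcal/mol barrier in free energy (low modes after Grimme, 1 atm) above the separated molecules at ωB97M-V/def2-TZVP//B3LYP-D3(BJ)/def2-SVP in the gas phase. The standard state of a free energy for dissolved species is the reference concentration at which every species is taken, a fixed amount per litre in place of a fixed gas pressure. In the harmonic treatment this change of reference yields a 13.9 kcal/mol barrier in free energy (harmonic, 1 M) above the separated molecules at ωB97M-V/def2-TZVP//B3LYP-D3(BJ)/def2-SVP in the gas phase.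

The level of theory can also be varied while the geometries stay as they are. Side by side, the barrier in electronic energy above the separated molecules in the gas phase, always with the saddle point and the minima on both sides as optimised at B3LYP-D3(BJ)/def2-SVP, comes to -0.8 kcal/mol at B3LYP-D3(BJ)/def2-SVP, 3.4 kcal/mol at M06-2X/def2-TZVP, 4.4 kcal/mol at ωB97X-D/def2-TZVP and 2.8 kcal/mol at ωB97M-V/def2-TZVP. Against the geometry's own level, going from B3LYP-D3(BJ)/def2-SVP to M06-2X/def2-TZVP//B3LYP-D3(BJ)/def2-SVP, in electronic energy in the gas phase, raises the barrier, counted from the separated molecules, by 4.3 kcal/mol. Likewise, going from B3LYP-D3(BJ)/def2-SVP to ωB97X-D/def2-TZVP//B3LYP-D3(BJ)/def2-SVP, in electronic energy in the gas phase, raises the barrier, counted from the separated molecules, by 5.2 kcal/mol. These are four answers for one set of structures, and the comparison assigns no rank among them.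

Returning to the convention stated at the start, with both free-energy choices changed, the calculation arrives at a 14.6 kcal/mol barrier in free energy (low modes after Grimme, 1 M) above the separated molecules at ωB97M-V/def2-TZVP//B3LYP-D3(BJ)/def2-SVP in the gas phase.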